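`Fc1ccccc1[C:6](=[CH2:8])[N-:4][N+:5]#[C:7]c1ccccc1>>Fc1ccccc1[C:6]1=[N:4][N:5]=[C:7](c2ccccc2)[CH2:8]1`

`FC(F)[C:6](=[CH2:8])[N-:4][N+:5]#[C:7]c1ccccc1>>FC(F)[C:6]1=[N:4][N:5]=[C:7](c2ccccc2)[CH2:8]1`

The pair shown is made of two reactions of a single class: each time, from left to right as drawn, a 1,5-electrocyclisation of an N-vinyl nitrile imine.

The single change between the two reactions is the group on C6: a 2-fluorophenyl ring in the 2-fluorophenyl member, a difluoromethyl group in the difluoromethyl member. On the left-hand side of each reaction stands an open chain. Its terminal methylene carbon, C8, is doubly bonded to C6; C6 is bonded to N4, which bears a formal negative charge; N4 is bonded to N5, which bears a formal positive charge; and N5 is triply bonded to C7, the carbon that carries a phenyl ring. On the right-hand side of each stands a five-membered ring of C6, N4, N5, C7 and C8, drawn without formal charges. For both members alike, the right-hand side has the new bond C7-C8, which closes the ring, and no connection between atoms is lost. N4-C6 rises to a double bond, C6-C8 drops to a single bond, and C7-N5, triple on the left-hand side, is double on the right-hand side. The changed group is attached directly to C6 on both sides, and C6 is an atom whose bonds change: on the left-hand side it is the inner carbon of the vinyl unit, on the right-hand side a ring carbon bonded to N4 and C8. C6 is no end of the new bond; its neighbour C8 is.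

Either member's reaction energy is a difference between the reactant and the product, each at its lowest located minimum: right-hand side less left-hand side; reaction energies are ranked with their signs, the more negative being the lower, and not ranked at 1.0 kcal/mol or less apart; the four reaction energies are electronic energies, computed at B3LYP-D3(BJ)/def2-SVP; reactants and products keep their gas-phase structures, and the solvent model is applied to these in a single-point calculation.

For the reaction energy in the gas phase the calculation returns -43.9 kcal/mol for the 2-fluorophenyl member and -38.7 kcal/mol for the difluoromethyl member: the 2-fluorophenyl member is lower in reaction energy by 5.2 kcal/mol.

In a conductor-like polarizable continuum model of acetonitrile the reaction energy of the 2-fluorophenyl member is -46.7 kcal/mol and that of the difluoromethyl member -41.7 kcal/mol; the 2-fluorophenyl member's reaction energy is the lower of the two, by 5.0 kcal/mol.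

On paper, the difluoromethyl member's reaction forwards and the 2-fluorophenyl member's backwards add up to an exchange, whose energy is the difluoromethyl member's reaction energy less the 2-fluorophenyl member's.

The shifts from the gas phase to the conductor-like model of acetonitrile are -2.8 kcal/mol (the 2-fluorophenyl member) and -3.0 kcal/mol (the difluoromethyl member); the difference was +5.2 kcal/mol and becomes +5.0 kcal/mol: a change of 0.2 kcal/mol.

In this class, where 86 pairs of 59 reactions are counted, this change of medium shifts a reaction energy by 3.5 kcal/mol and the difference within a pair by 0.5 kcal/mol, median sizes; in eight pairs out of ten the difference changes by at most 1.0 kcal/mol; of 54 pairs with a lower member in the gas phase, that member is still the lower in the conductor-like model of acetonitrile in 44, the other one in none, and the call is too close in 10; the pairs counted for the class include this pair.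

If a further pair from the class is to be judged, take the difference as it stands in the gas phase and use that value in the conductor-like model of acetonitrile: eight pairs out of ten stay within 1.0 kcal/mol; the lower member stays the lower in 44 of 54 pairs that can be ranked; single reaction energies are shifted at least twice as much, 3.5 kcal/mol against 0.5 kcal/mol in the median; whether the continuum model is right in itself, these counts do not say.

This pair's own difference changes by 0.2 kcal/mol between the two settings, within the rule's 1.0 kcal/mol; the 2-fluorophenyl member stays the lower member, in the gas phase and in the conductor-like model of acetonitrile.

How often such an estimate holds was counted on some computed cases of the class; for further cases it may hold less often.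

With the geometries unchanged, a better level, ωB97M-V/def2-TZVP, gives gas-phase reaction energies of -54.5 kcal/mol for the 2-fluorophenyl member and -50.5 kcal/mol for the difluoromethyl member.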